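Let us begin with what stands on the board: `C[NH:9][C:2](C)(C)[CH:4]=O>>C[N:9]([CH:4]=O)[CH:2](C)C`. The reactant `C[NH:9][C:2](C)(C)[CH:4]=O` has a carbon, C2, that carries two methyl groups, the formyl carbon C4 and the nitrogen N9. N9 in turn carries a methyl group and the hydrogen H9. C4 bears its own hydrogen and a doubly bonded oxygen. In the product `C[CH:2](C)[N:9](C)[CH:4]=O` the formyl group sits on N9 and the former H9 sits on C2, while C2 and N9 are bonded on both sides.

Four bonds are involved. C2-C4 breaks and N9-H9 breaks. C2-H9 forms and N9-C4 forms. The reacting atoms C2, N9, C4 and H9 make up a ring of four atoms at the saddle point.

What would one say with only these drawings? The forecaster reasoned that the lone pair on nitrogen would lean onto the carbonyl carbon, which it thought to be electrophilic. It reasoned that the shift of the acyl group should therefore be the easier of the two motions. The forecaster judged the hydrogen transfer to be the costlier part, since it thought the bond from nitrogen to hydrogen strong and the receiving carbon in need of rehybridising. It expected the new bond from carbon to hydrogen to be still rather long at the saddle point, and it expected the new bond from nitrogen to carbon to be further along than that one. On the barrier, the forecaster thought that a four-centre transfer should cost a good deal, and it expected the energy gained in making the amide to take something off that cost.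

Now we look at the saddle point itself. For the geometry the calculation gives 2.64 Å for C2-C4 and 1.08 Å for N9-H9 and 1.66 Å for C2-H9 and 1.46 Å for N9-C4 at the transition state. To set these against the resting bonds, we note C2-C4 measuring 1.54 Å in the reactant as the data set optimised it and N9-H9 measuring 1.02 Å. On the other side we have C2-H9 measuring 1.10 Å in the product as the data set optimised it and N9-C4 measuring 1.37 Å. On the new bond to hydrogen: the blind forecast of 1.45 Å for C2-H9 at the transition state came out 0.21 Å too short. On the new bond to nitrogen: the forecast of 1.65 Å for N9-C4 came out 0.19 Å too long.

How far has each bond come? A word on the measures we use: the charges are IAO charges and the bond orders are of Wiberg's kind, in the IAO basis, at B3LYP-D3(BJ)/def2-SVP on the data set's geometries. For the two bonds of the formyl shift, C2-C4 stands at 89% of its change in bond order at the transition state, and N9-C4 stands at 78% of its change in bond order. For the two bonds of the hydrogen shift, N9-H9 stands at 26% of its change in bond order, and C2-H9 stands at 19% of its change in bond order. On the two forming bonds: the blind forecast that N9-C4 would be further along than C2-H9 at the transition state holds: N9-C4 is further along than C2-H9 at the transition state. The breaking pair can be set side by side as well: the bond order of C2-C4 at the transition state, 0.11, is smaller than that of N9-H9, 0.68. Over the whole ring, the four forming and breaking bonds have made 53% of their change in bond order on average at the transition state, and this is a central transition state.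

Where does the charge sit while C4 is held by N9 and H9 is held by N9 too? For the carbon that gives up the formyl group the calculation gives C2 with a charge of 0.10 e in the reactant as the data set optimised it and then C2 with a charge of -0.24 e at the transition state. For the nitrogen it gives N9 with a charge of -0.40 e in the reactant as the data set optimised it and then N9 with a charge of -0.17 e at the transition state. The motion at the saddle point has a single imaginary frequency of 951i cm-1.

Only now do we ask how high this lies. Our convention: energies are given in enthalpy at B97-D3/def2-mSVP in the gas phase, unless something else is named, and a barrier is counted from the reactant as the data set optimised it. Bond orders, charges and any energy named at B3LYP-D3(BJ)/def2-SVP are ours, on the geometries of the data set of Grambow, Pattanaik and Green; the energies at B97-D3/def2-mSVP are that set's own; it checked that the motion of the imaginary mode fits the bonds that change, and it reports no path followed down from the saddle point. The data set lists this step in the opposite direction: the side told here as the reactant is the one that it lists as the product, and the barrier told here is counted from the data set's own energies of the saddle point and of that side. For the climb the calculation gives a 74.5 kcal/mol barrier in enthalpy at B97-D3/def2-mSVP in the gas phase (above the reactant as the data set optimised it). On this height: the blind forecast of 42.0 kcal/mol for the barrier in enthalpy at B97-D3/def2-mSVP in the gas phase (above the reactant as the data set optimised it) came out 32.5 kcal/mol too low. Comparing the two sides, the calculation gives a reaction energy in enthalpy at B97-D3/def2-mSVP in the gas phase (between the two sides as the data set optimised them) that comes to -21.1 kcal/mol. For the way back it gives a reverse barrier in enthalpy at B97-D3/def2-mSVP in the gas phase (above the product as the data set optimised it) that comes to 95.6 kcal/mol.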